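`COC/[CH:3]=[CH:9]/[CH2:1][B:8]1OCCO1`

Which bonds change when the boron group of this allylboron compound passes from one end of the allyl unit to the other, and how high is the barrier of that step?

A methoxymethyl group sits on C3 and a boron-bearing methylene carbon, C1, sits on C9 in the reactant `COC/[CH:3]=[CH:9]/[CH2:1][B:8]1OCCO1`, and the product as drawn is `COC[C@@H:3]([CH:9]=[CH2:1])[B:8]1OCCO1`. The step drawn here, read from left to right, is a 1,3-borotropic shift of an allylboron compound.

In the reactant, C3 and C9 are joined by the double bond. Beyond that bond, C3 carries one hydrogen and the methoxymethyl group, whose ether oxygen stands one carbon away from C3. C9 carries one hydrogen and is bonded on its other side to C1, and C1 is bonded to B8. The boron atom belongs to a five-membered ring with two oxygens and two carbons. Besides its bond to carbon, it has bonds to those two ring oxygens, so it is three-coordinate as drawn, and it bears a formal charge of zero, like every other atom in both structures.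

B8-C3 forms and B8-C1 breaks, so one bond to boron is made and one is lost. C1-C9 rises to a double bond, and C9-C3 drops to a single bond. In the product, C3 bears boron, the methoxymethyl group, C9 and one hydrogen, and it is a stereocentre as drawn. C9 and C1 now make up a terminal vinyl group, with C1 as its methylene end. The hydrogens stay where they are: two on C1, one on C9 and one on C3.

Counted from the reactant at its lowest located minimum: electronic energies, gas phase, geometries from B3LYP-D3(BJ)/def2-SVP throughout. This step's barrier is 40.3 kcal/mol at M06-2X/def2-TZVP and 41.8 kcal/mol at ωB97M-V/def2-TZVP: it moves by +1.5 kcal/mol. For that change the class's median is +1.5 kcal/mol over 131 steps computed alike; eight of ten lie between +1.2 kcal/mol and +1.8 kcal/mol; this step lies inside that span. The barrier at M06-2X/def2-TZVP with the class's median added came within 0.3 kcal/mol of the barrier at ωB97M-V/def2-TZVP in eight of ten or more of these steps: allow for as much on a next step of the class. On this step itself 40.3 kcal/mol with the median added gives 41.8 kcal/mol, 0.0 kcal/mol from the 41.8 kcal/mol at ωB97M-V/def2-TZVP: within that allowance; taken as it is, the barrier at M06-2X/def2-TZVP misses that at ωB97M-V/def2-TZVP by 1.5 kcal/mol; this step is itself among the 131 steps counted.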